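`C=C/[CH:8]=[N+:5](/C)[CH2-:9].C/[CH:3]=[CH:1]/CC#N`

One group is changed, and nothing else: the group on C8 is a vinyl group in `C=C/[CH:8]=[N+:5](/C)[CH2-:9].C/[CH:3]=[CH:1]/CC#N>>C=C[C@@H:8]1[N:5](C)[CH2:9][C@@H:1](CC#N)[C@@H:3]1C` and an acetyl group in `C/[N+:5]([CH2-:9])=[CH:8]/[C:4](C)=O.C/[CH:3]=[CH:1]/CC#N>>C[N:5]1[CH2:9][C@@H:1](CC#N)[C@H:3](C)[C@@H:8]1[C:4](C)=O`. Where does that group stand relative to the bonds that change? It stands directly on a reacting atom. C8 gains a bond in both drawings, as C8-C3 forms. The other new bond, C9-C1, closes a five-membered ring that holds N5. The alkene partner, with its methyl and cyanomethyl groups, is identical in the two reactions.

A careful reader wants several things settled before saying anything about this group. Does the change touch the barrier at all, and in which direction? Does it reach the bond on its own atom, C8-C3, or C9-C1 at the other end of the dipole? How evenly do the two bonds change, and where does the step end?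

The barrier has to come first, and its terms have to be plain. Unless something else is named, barriers are counted from the separated molecules and given in electronic energy, in the gas phase, at ωB97M-V/def2-TZVP//B3LYP-D3(BJ)/def2-SVP. In the calculation, from the vinyl member to the acetyl member the barrier in electronic energy above the separated molecules at ωB97M-V/def2-TZVP//B3LYP-D3(BJ)/def2-SVP in the gas phase goes up by 3.0 kcal/mol, from 3.5 kcal/mol to 6.5 kcal/mol.

A pair of barriers names no bond, though, and the transition states have to be opened up. Any talk of progress needs a yardstick. Bond orders are Wiberg bond orders in the IAO basis, at B3LYP-D3(BJ)/def2-SVP.

Begin at the atom that carries the change: what has become of C8-C3, and how far have the forming bonds come on average? The two members are about the same in the C8-C3 distance and the mean share of their change in bond order that the two forming bonds have made, all at the transition state. The remaining question is the bond at the other end. How long is C9-C1 in each member? C9-C1 at the transition state of the acetyl member, 2.11 Å, is shorter than that bond at the transition state of the vinyl member, 2.24 Å. Within the acetyl member, which new bond has come further? C9-C1 is further along than C8-C3 at the transition state of the acetyl member. Turning to the vinyl member, C9-C1 at the transition state of the vinyl member, 2.24 Å, is shorter than C8-C3, 2.62 Å.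

Distances taken one at a time leave the balance between the two bonds unmeasured. How evenly do they change? The synchronicity at the transition state of the acetyl member, 0.71, is smaller than that at the transition state of the vinyl member, 0.82. And where on the path do these saddle points stand? In the calculation's terms, the transition state is early in both members.

The end of the step still needs checking, with each product ring drawn above. At that end of the path, the optimised structures give this comparison: the reaction energy in electronic energy between the separate, relaxed molecules of the two sides at ωB97M-V/def2-TZVP//B3LYP-D3(BJ)/def2-SVP in the gas phase for the acetyl member, -56.1 kcal/mol, is higher than that for the vinyl member, -67.3 kcal/mol.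

A sceptic also asks how far the barriers hang on the method. The geometries' own method has it that the barrier in electronic energy above the separated molecules at B3LYP-D3(BJ)/def2-SVP in the gas phase for the acetyl member, 1.0 kcal/mol, is higher than that for the vinyl member, -1.0 kcal/mol.

And the C9-C1 distance at the transition state: does it go along with the barrier in this pair?

In this pair the lower barrier in electronic energy above the separated molecules at ωB97M-V/def2-TZVP//B3LYP-D3(BJ)/def2-SVP in the gas phase goes with the longer C9-C1 distance at the transition state.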